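The forecaster pictured the step as a fragmentation in which two hydrogens move at once. The starting molecule is `[H]/[N:10]=[CH:7]/[O:9][CH2:5][CH2:11][OH:1]`, a chain that carries a hydroxyl group at one end and a carbon-nitrogen double bond at the other. The products are `[CH3:5][CH:11]=[O:1]` and `[NH2:10][CH:7]=[O:9]`. Reading the two sides against each other gives the list of changes. H11 leaves C11 and arrives on the neighbouring carbon C5: C11-H11 breaks and C5-H11 forms. H1 leaves the hydroxyl oxygen and arrives on nitrogen: O1-H1 breaks and N10-H1 forms. C5-O9 breaks, and that cut separates the two fragments. The reacting atoms form a ring of eight atoms at the transition state.

The forecaster reasoned that O1 would push electron density toward C11 and so send H11 over to C5. It reasoned that C5 would in turn expel O9 and that the charge arriving at N10 would be quenched by H1. A shift of H11 between adjacent carbons was expected to be costly, since the forecaster thought that no cationic centre would be there to pull it. The forecaster judged the departing oxygen to be only a moderate leaving group. The ordering of a large cyclic array with two hydrogens in flight was expected to add to the cost. On the barrier the forecaster concluded that it should lie where thermal fragmentations of neutral closed-shell molecules were thought to sit.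

For the geometry the forecaster argued that the move of H1 should be the easier motion and should run somewhat in front of the move of H11. It expected the bond from O1 to H1 to be stretched only in part. The bond from C11 to H11 was expected to be caught in the middle of its shift. The forecaster thought that the energy released would pull the saddle point toward the starting side, while the demanding reorganisation of many bonds would push it forward. The two pulls were expected to cancel, and the guess was a central transition state.

Now the calculation. At the start it gives C11-H11 at 1.10 Å at the reactant end of the path and O1-H1 at 0.98 Å. The saddle point shows C5-H11 at 1.58 Å and N10-H1 at 1.12 Å and C11-H11 at 1.26 Å and O1-H1 at 1.44 Å and C5-O9 at 2.00 Å at the transition state. How far each bond has gone is a matter of bond orders; by bond order is meant the Wiberg bond order in the IAO basis, by charge the IAO charge, at B3LYP-D3(BJ)/def2-SVP. For the hydroxyl hydrogen, O1-H1 has made 75% of its change in bond order at the transition state, and at the transition state, O1-H1 and N10-H1 are about equally far along. For the hydrogen on carbon, C11-H11 has made 39% of its change in bond order at the transition state, and C5-H11 has made 29% of its change in bond order. For the cut between the fragments, C5-O9 has made 65% of its change in bond order. The calculation also finds that along the path O1-H1 changes before C11-H11, while along the path the bonds change in one stage. Over the whole set, on average the several forming and breaking bonds stand at 57% of their change in bond order at the transition state, and the calculation gives a synchronicity of 0.80 at the transition state.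

The energies need a convention: unless something else is named, an energy here is an electronic energy at ωB97M-V/def2-TZVP on geometries from B3LYP-D3(BJ)/def2-SVP in the gas phase, and a barrier is counted from the minimum at the reactant end of the path. The calculation gives a 47.0 kcal/mol barrier in electronic energy above the minimum at the reactant end of the path at ωB97M-V/def2-TZVP//B3LYP-D3(BJ)/def2-SVP in the gas phase. For the whole step it gives a reaction energy of -15.9 kcal/mol in electronic energy between the minima at the two ends of the path at ωB97M-V/def2-TZVP//B3LYP-D3(BJ)/def2-SVP in the gas phase.

The guesses can now be taken one by one. On the height of the climb, the blind forecast of 47.0 kcal/mol for the barrier in electronic energy above the minimum at the reactant end of the path at ωB97M-V/def2-TZVP//B3LYP-D3(BJ)/def2-SVP in the gas phase came out exactly right, which counts as a hit. On the place of the saddle point along the path, the blind forecast that the transition state would be central holds: the transition state is central. On the bond that releases H11, the blind forecast of 1.35 Å for C11-H11 at the transition state came out 0.09 Å too long, which counts as a hit. On the bond that releases H1, the forecast of 1.20 Å for O1-H1 came out 0.24 Å too short.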